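`CC(=O)[C:9]#[N+:1][O-:2].c1coc([C:6]#[N:4])n1`

An acetyl group sits on C9 of the nitrile oxide, and the nitrile carbon C6 of the second molecule is bonded to an oxazole ring, at the ring carbon that lies between the ring oxygen and the ring nitrogen: `CC(=O)[C:9]#[N+:1][O-:2].c1coc([C:6]#[N:4])n1>>CC(=O)[c:9]1[n:1][o:2][c:6](-c2ncco2)[n:4]1`. As drawn, from left to right, this step is a 1,3-dipolar cycloaddition of a nitrile oxide to a nitrile. The left side holds two molecules, the nitrile oxide `CC(=O)[C:9]#[N+:1][O-:2]` and the nitrile `[N:4]#[C:6]c1ncco1`. In the nitrile oxide, C9 is joined by a triple bond to N1, and N1 is joined by a single bond to O2; N1 carries a formal positive charge and O2 a formal negative charge. In the nitrile, C6 is joined by a triple bond to N4, a terminal nitrogen with no substituent. Neither C9 nor C6 carries a hydrogen. The right side holds one neutral molecule, `CC(=O)[c:9]1[n:1][o:2][c:6](-c2ncco2)[n:4]1`, an oxadiazole: a ring of five atoms that runs C9, N1, O2, C6, N4 and closes back on C9. Two bonds form, the new bonds C9-N4 and O2-C6. The triple bonds of the left side are absent from the product, where C9 and N1 are ring neighbours, as are N4 and C6. The geometries come from B3LYP-D3(BJ)/def2-SVP and stay the same at both levels; the comparison is of electronic energies in the gas phase; each reaction energy is taken between the separate, relaxed molecules of the two sides. At M06-2X/def2-TZVP this step's reaction energy is -58.1 kcal/mol; at ωB97M-V/def2-TZVP it is -61.1 kcal/mol: a shift of -3.0 kcal/mol. Among the 66 steps counted for this class, the median shift is -3.9 kcal/mol and eight of ten fall between -4.5 kcal/mol and -2.7 kcal/mol; this step, one of those counted, lies inside that span. For a further step in this class, take 3.9 kcal/mol off the value at M06-2X/def2-TZVP, and the result estimates that step's reaction energy at ωB97M-V/def2-TZVP, with a margin of 1.2 kcal/mol (how far that span reaches from its median); that margin is on the change of level alone. Applied to this step, the rule turns -58.1 kcal/mol into -62.0 kcal/mol (less 3.9 kcal/mol), against -61.1 kcal/mol at ωB97M-V/def2-TZVP, a gap of 0.9 kcal/mol, inside the margin.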